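One bond has to form and one has to break in `COc1ccc(/[C:1]([CH3:5])=[CH:7]/[CH:3]=[O:2])cc1>>COc1ccc([C:1](=[CH2:5])/[CH:7]=[CH:3]\[OH:2])cc1`: H5-O2 forms and H5-C5 breaks. The step drawn here, read from left to right, is a [1,5] sigmatropic shift of hydrogen from a methyl group, cis to the carbonyl group, to the oxygen of an enone or enal, giving a dienol.

What else has to change along the way? The drawn structures settle this. In the reactant, C1 carries the methyl carbon C5 and the methoxy-substituted benzene ring, a double bond joins C1 to C7, and C3 bears the carbonyl oxygen O2. The atoms C5, C1, C7, C3 and O2 make up the chain that joins the two ends of the shift. In the product, C5-C1 rises to a double bond, C1-C7 drops to a single bond, C7-C3 rises to a double bond and C3-O2 drops to a single bond.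

How high is the barrier for this shift? The saddle point and the minima on both sides were optimised at B3LYP-D3(BJ)/def2-SVP in the gas phase, and every other level named below is a single point on those geometries. The level here is B3LYP-D3(BJ)/def2-SVP in the gas phase and the kind of energy electronic energy, save where another is named; a barrier is measured from the reactant at its lowest located minimum. For the passage of H5 from C5 to O2, the calculation finds a 26.2 kcal/mol barrier in electronic energy above the reactant at its lowest located minimum at B3LYP-D3(BJ)/def2-SVP in the gas phase.

What do the other levels give on these same structures? The saddle point stands at a 29.9 kcal/mol barrier in electronic energy above the reactant at its lowest located minimum at B3LYP/6-31G(d)//B3LYP-D3(BJ)/def2-SVP in the gas phase. Next comes a 29.5 kcal/mol barrier in electronic energy above the reactant at its lowest located minimum at B3LYP-D3(BJ)/6-31G(d)//B3LYP-D3(BJ)/def2-SVP in the gas phase. The third single point brings a 24.4 kcal/mol barrier in electronic energy above the reactant at its lowest located minimum at PBE0-D3(BJ)/def2-SVP//B3LYP-D3(BJ)/def2-SVP in the gas phase. The remaining level, with a basis set of its own, returns a 28.2 kcal/mol barrier in electronic energy above the reactant at its lowest located minimum at ωB97X-D/def2-TZVP//B3LYP-D3(BJ)/def2-SVP in the gas phase.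

Now the two ends of the step, the enal and the dienol: what separates them? The step carries a reaction energy in electronic energy between the reactant and the product, each at its lowest located minimum at B3LYP-D3(BJ)/def2-SVP in the gas phase that comes to 9.7 kcal/mol. The single points, in the same order, begin with a reaction energy in electronic energy between the reactant and the product, each at its lowest located minimum at B3LYP/6-31G(d)//B3LYP-D3(BJ)/def2-SVP in the gas phase that comes to 15.1 kcal/mol. Next comes a reaction energy in electronic energy between the reactant and the product, each at its lowest located minimum at B3LYP-D3(BJ)/6-31G(d)//B3LYP-D3(BJ)/def2-SVP in the gas phase that comes to 13.8 kcal/mol. The third brings a reaction energy in electronic energy between the reactant and the product, each at its lowest located minimum at PBE0-D3(BJ)/def2-SVP//B3LYP-D3(BJ)/def2-SVP in the gas phase that comes to 8.9 kcal/mol. The remaining one returns a reaction energy in electronic energy between the reactant and the product, each at its lowest located minimum at ωB97X-D/def2-TZVP//B3LYP-D3(BJ)/def2-SVP in the gas phase that comes to 8.5 kcal/mol.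

How far does each barrier stand from the one at the geometry's own level? Taking the levels in the same order, with B3LYP-D3(BJ)/def2-SVP as the reference, B3LYP/6-31G(d)//B3LYP-D3(BJ)/def2-SVP gives a barrier, counted from the reactant at its lowest located minimum, that is 3.7 kcal/mol higher, in electronic energy in the gas phase. For the second single point, with B3LYP-D3(BJ)/def2-SVP as the reference, B3LYP-D3(BJ)/6-31G(d)//B3LYP-D3(BJ)/def2-SVP gives a barrier, counted from the reactant at its lowest located minimum, that is 3.3 kcal/mol higher, in electronic energy in the gas phase. For the third, with B3LYP-D3(BJ)/def2-SVP as the reference, PBE0-D3(BJ)/def2-SVP//B3LYP-D3(BJ)/def2-SVP gives a barrier, counted from the reactant at its lowest located minimum, that is 1.8 kcal/mol lower, in electronic energy in the gas phase. And for the fourth, with B3LYP-D3(BJ)/def2-SVP as the reference, ωB97X-D/def2-TZVP//B3LYP-D3(BJ)/def2-SVP gives a barrier, counted from the reactant at its lowest located minimum, that is 2.0 kcal/mol higher, in electronic energy in the gas phase.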